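What changes in the cycloaddition of a nitrile oxide to a vinylpyridine when the methyl group on the dipole carbon becomes a 4-cyanophenyl group?

Start with the drawings. The methyl dipole is `C[C:7]#[N+:4][O-:5]`, the 4-cyanophenyl dipole is `N#Cc1ccc([C:7]#[N+:4][O-:5])cc1`, and both meet the same alkene, `[CH2:1]=[CH:6]c1cccnc1`. C7 is the dipole carbon, and it carries the group that varies. That group stands directly on an atom that gains a bond: C7-C6 forms, O5-C1 forms, and a ring of five atoms closes. C6 carries the pyridyl ring, and C1 is the methylene end.

The forecaster reasoned that the cyano group would pull the unoccupied level of the dipole down and make C7 more electrophilic toward the alkene. It thought the aryl ring could also make contact with the pyridyl ring at the transition state. Against that, the aryl group should stiffen the dipole through conjugation, while the compact methyl dipole should bend at small cost. The forecaster judged that the activation and the contact would outweigh the conjugation penalty, and it expected the 4-cyanophenyl member to have the lower barrier. It guessed a size for the gap as well.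

Energies now: energies are given in electronic energy at ωB97M-V/def2-TZVP//B3LYP-D3(BJ)/def2-SVP in the gas phase, unless something else is named, and a barrier is counted from the separated molecules. On the ordering of the two members: the blind forecast that the 4-cyanophenyl member would have the lower barrier holds: the barrier in electronic energy above the separated molecules at ωB97M-V/def2-TZVP//B3LYP-D3(BJ)/def2-SVP in the gas phase for the methyl member, 12.6 kcal/mol, is higher than that for the 4-cyanophenyl member, 11.5 kcal/mol. Side by side, the barrier in electronic energy above the separated molecules at ωB97M-V/def2-TZVP//B3LYP-D3(BJ)/def2-SVP in the gas phase of the 4-cyanophenyl member lies 1.1 kcal/mol below that of the methyl member. The blind forecast of 1.5 kcal/mol for the gap by which the 4-cyanophenyl member would lie below the other, both barriers taken in electronic energy above the separated molecules at ωB97M-V/def2-TZVP//B3LYP-D3(BJ)/def2-SVP in the gas phase, came out 0.4 kcal/mol too large, which counts as a hit.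

Now look inside each transition state. Bond orders are Wiberg bond orders in the IAO basis and charges are IAO charges, at B3LYP-D3(BJ)/def2-SVP. The bond to ask about is C7-C6, on the carbon that bears the group, and then its partner O5-C1. At the transition state of the methyl member, C7-C6 and O5-C1 are about equally far along, and O5-C1 and C7-C6 are about equally far along at the transition state of the 4-cyanophenyl member. Then the atom that bears the group: the methyl member shows C7 with a charge of 0.05 e at the transition state of the methyl member, and the 4-cyanophenyl member shows C7 with a charge of 0.03 e at the transition state of the 4-cyanophenyl member. The two members are about the same in the mean share of their change in bond order that the two forming bonds have made, the charge on O5, the charge on C6, the charge on C1 and the synchronicity, all at the transition state. The transition state is early in both members.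

Where does the step end? The reaction energy in electronic energy between the separate, relaxed molecules of the two sides at ωB97M-V/def2-TZVP//B3LYP-D3(BJ)/def2-SVP in the gas phase for the methyl member, -47.1 kcal/mol, is higher than that for the 4-cyanophenyl member, -49.6 kcal/mol. A final comparison returns to the barriers: the barrier in electronic energy above the separated molecules at B3LYP-D3(BJ)/def2-SVP in the gas phase for the methyl member, 9.0 kcal/mol, and that for the 4-cyanophenyl member, 8.3 kcal/mol, are about the same.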